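A synthetic chemist starts with the drawing: `C[Si](C)(C)C/[CH:6]=[CH:3]\[CH2:1][N:9]=[N+:8]=[N-:5]>>C[Si](C)(C)C[C@@H:6]([CH:3]=[CH2:1])[N:5]=[N+:8]=[N-:9]`. On the left, the azide group sits on C1, a methylene carbon, and it is tied there through N9. C1 is joined to C3, and C3 carries the double bond to C6. C6 bears the trimethylsilylmethyl group. The far end of the azide, N5, carries the formal negative charge and ends up on C6 in the product, which now has a vinyl group and the silylmethyl group on the same carbon.

Reading the two sides against each other, N5-C6 forms and N9-C1 breaks. C1-C3 rises to a double bond, and C3-C6 drops to a single bond.

As drawn, from left to right, this step is a [3,3]-sigmatropic shift of an allylic azide (Winstein rearrangement).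

What I want from a calculation is a barrier, but which number deserves that name? What kind of energy is being quoted, and from what starting point is it counted?

The setting, unless another is named: electronic energy, ωB97M-V/def2-TZVP//B3LYP-D3(BJ)/def2-SVP, the gas phase; a barrier is measured from the reactant at its lowest located minimum.

Bare electronic energy is the place to begin, and for this saddle point the calculation finds a barrier of 26.0 kcal/mol above the reactant at its lowest located minimum, in electronic energy at ωB97M-V/def2-TZVP//B3LYP-D3(BJ)/def2-SVP in the gas phase.

Zero-point energy is the next term to bring in, and with it the step has a barrier of 24.7 kcal/mol above the reactant at its lowest located minimum, in electronic energy with zero-point energy at ωB97M-V/def2-TZVP//B3LYP-D3(BJ)/def2-SVP in the gas phase.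

At B3LYP-D3(BJ)/def2-SVP in the gas phase, electronic energy with zero-point energy in place of electronic energy lowers the barrier, counted from the reactant at its lowest located minimum, by 1.3 kcal/mol.

Enthalpy is the next kind of energy, with a barrier of 24.4 kcal/mol above the reactant at its lowest located minimum, in enthalpy at ωB97M-V/def2-TZVP//B3LYP-D3(BJ)/def2-SVP in the gas phase.

At B3LYP-D3(BJ)/def2-SVP in the gas phase, enthalpy in place of electronic energy lowers the barrier, counted from the reactant at its lowest located minimum, by 1.6 kcal/mol.

The next term is the one that the rate of a step depends on: the gap between the transition state and the reactant once heat and disorder are both counted.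

The harmonic treatment gives a barrier of 25.6 kcal/mol above the reactant at its lowest located minimum, in free energy (harmonic, 1 atm) at ωB97M-V/def2-TZVP//B3LYP-D3(BJ)/def2-SVP in the gas phase.

At B3LYP-D3(BJ)/def2-SVP in the gas phase, free energy (harmonic, 1 atm) in place of electronic energy moves the barrier, counted from the reactant at its lowest located minimum, by 0.4 kcal/mol, which counts as about the same.

Handling the low modes differently gives a barrier of 25.2 kcal/mol above the reactant at its lowest located minimum, in free energy (low modes after Grimme, 1 atm) at ωB97M-V/def2-TZVP//B3LYP-D3(BJ)/def2-SVP in the gas phase.

The standard state is the last choice on the list. The harmonic route then has a barrier of 25.6 kcal/mol above the reactant at its lowest located minimum, in free energy (harmonic, 1 M) at ωB97M-V/def2-TZVP//B3LYP-D3(BJ)/def2-SVP in the gas phase.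

The low-mode route has a barrier of 25.2 kcal/mol above the reactant at its lowest located minimum, in free energy (low modes after Grimme, 1 M) at ωB97M-V/def2-TZVP//B3LYP-D3(BJ)/def2-SVP in the gas phase.

Now the starting point of the count. Only one molecule takes part as drawn, so no pair of separated partners comes in. The minimum at the reactant end of the path is a starting point of its own, and from there the calculation has a barrier of 26.4 kcal/mol above the minimum at the reactant end of the path, in electronic energy at ωB97M-V/def2-TZVP//B3LYP-D3(BJ)/def2-SVP in the gas phase.

The step ends with a 2.7 kcal/mol reaction energy between the minima at the two ends of the path, in electronic energy at B3LYP-D3(BJ)/def2-SVP in the gas phase.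

The same step carries a 1.9 kcal/mol reaction energy between the minima at the two ends of the path, in electronic energy at ωB97M-V/def2-TZVP//B3LYP-D3(BJ)/def2-SVP in the gas phase.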